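`FC(F)(F)O[C:1](/[CH:8]=[CH:2]/CCC[CH:5]=[CH2:9])=[CH2:4]`

Two bonds have to be made, C2-C5 and C4-C9, in `FC(F)(F)O[C:1](/[CH:8]=[CH:2]/CCC[CH:5]=[CH2:9])=[CH2:4]>>FC(F)(F)O[C:1]1=[CH:8][C@@H:2]2CCC[C@@H:5]2[CH2:9][CH2:4]1`. No bond is lost outright in the drawing. C2-C8, C1-C4 and C5-C9 each drop to a single bond, and C8-C1 rises to a double bond. Three methylene groups link C2 to C5, and C1 carries the trifluoromethoxy group from one side of the arrow to the other. The product holds a six-membered ring fused to a five-membered ring. The step drawn here, read from left to right, is an intramolecular Diels-Alder reaction. The transition state has the cis shape: the two rings meet at a reacting carbon-carbon bond, and the two atoms on its carbons that lie in neither ring are on the same side of that bond.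

How high is the climb to this saddle point? From which point is it counted? What do other levels give on the same geometries? Any height needs a convention before it can be quoted. Here, the level is ωB97M-V/def2-TZVP//B3LYP-D3(BJ)/def2-SVP in the gas phase and the energies are given in electronic energy, unless something else is named; a barrier is counted from the reactant at its lowest located minimum. Counted in that way, the step has a barrier of 27.6 kcal/mol in electronic energy above the reactant at its lowest located minimum at ωB97M-V/def2-TZVP//B3LYP-D3(BJ)/def2-SVP in the gas phase.

Now the starting point of the count. Both reacting parts belong to one molecule, so there are no separated partners to count from. The path has a minimum at its reactant end, and this is a starting point of its own. Counted from there, the calculation arrives at a barrier of 24.5 kcal/mol in electronic energy above the minimum at the reactant end of the path at ωB97M-V/def2-TZVP//B3LYP-D3(BJ)/def2-SVP in the gas phase.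

The level of theory is the next thing that varies. The barrier in electronic energy above the reactant at its lowest located minimum in the gas phase, always with the saddle point and the minima on both sides as optimised at B3LYP-D3(BJ)/def2-SVP, comes to 21.3 kcal/mol at B3LYP-D3(BJ)/def2-SVP, 23.9 kcal/mol at M06-2X/6-31G(d), 28.8 kcal/mol at ωB97X-D/def2-TZVP and 27.6 kcal/mol at ωB97M-V/def2-TZVP. What does each level do to the number from the level of the geometry? Set against B3LYP-D3(BJ)/def2-SVP, M06-2X/6-31G(d)//B3LYP-D3(BJ)/def2-SVP raises the barrier, counted from the reactant at its lowest located minimum, by 2.6 kcal/mol, both in electronic energy in the gas phase. In the same comparison, set against B3LYP-D3(BJ)/def2-SVP, ωB97X-D/def2-TZVP//B3LYP-D3(BJ)/def2-SVP raises the barrier, counted from the reactant at its lowest located minimum, by 7.5 kcal/mol, both in electronic energy in the gas phase.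

Where does the step lead? The step has a reaction energy of -38.2 kcal/mol in electronic energy between the minima at the two ends of the path at B3LYP-D3(BJ)/def2-SVP in the gas phase. The same path has a reaction energy of -41.9 kcal/mol in electronic energy between the minima at the two ends of the path at ωB97M-V/def2-TZVP//B3LYP-D3(BJ)/def2-SVP in the gas phase.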